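Chlorine on one end of a vinyl group and an allyl group on the oxygen at the other end: that is the starting material in `Cl/[CH:3]=[CH:1]/[O:7][CH2:8][CH:5]=[CH2:4]>>Cl[C@@H:3]([CH2:4][CH:5]=[CH2:8])[CH:1]=[O:7]`. C3 carries the chlorine and one hydrogen and is double-bonded to C1. C1 carries one hydrogen and the ether oxygen O7. On its other side O7 holds the methylene carbon C8, and C8 is bonded to C5, which is double-bonded to the terminal methylene carbon C4. In the drawing, the chlorine and O7 stand trans across C3-C1. Read along the chain, that gives six atoms, C3, C1, O7, C8, C5 and C4, with a double bond at each end and the oxygen between them.

Now look at the product side. The two chain ends, C3 and C4, are bonded there, and O7 has lost C8. This is a Claisen rearrangement: the allyl group leaves the oxygen and ends up on carbon, attached through its other end. C4 is now the methylene on C3, and C8 is now the alkene end. O7 finishes as the carbonyl oxygen of an aldehyde. The chlorine stays on C3, which ends with four different groups: chlorine, hydrogen, the aldehyde carbon C1 and the methylene C4. That makes C3 a stereocentre, drawn here with one particular hand. All of these bond changes belong to the same step, and at its transition state the reacting atoms form a ring of six atoms in a boat shape.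

How high is the pass over that boat? Each number in a solvent rests on single points at the gas-phase geometries, in electronic energy at B3LYP-D3(BJ)/def2-SVP, and is set against the gas phase; the barrier is counted from the minimum at the reactant end of the path; up to 0.5 kcal/mol counts as about the same. For this step the calculation finds a barrier of 29.0 kcal/mol in the gas phase. In acetonitrile the conductor-like model lowers the barrier by 1.2 kcal/mol and SMD lowers it by 1.2 kcal/mol. In toluene the conductor-like model lowers the barrier by 0.6 kcal/mol and SMD lowers it by 0.8 kcal/mol. Acetonitrile leaves the barrier 0.6 kcal/mol below where toluene leaves it, both in the conductor-like model. The aldehyde carbon C1 in the product still carries the hydrogen it had in the starting material. The charges are IAO charges. The labelled atoms are the six chain atoms as drawn, C3, C1, O7, C8, C5 and C4: at them C3-C4 forms, O7-C8 breaks, C1-O7 and C8-C5 rise to double bonds, and C3-C1 and C5-C4 drop to single bonds. Signs aside, the labelled atoms bear 0.19 e more charge at the transition state than at the reactant end of the path. Take 100 steps computed alike whose labelled atoms bear over 0.10 e more charge, signs aside, at the transition state: acetonitrile in the conductor-like model lowers the barrier in 64 of them, leaves it about the same in 20 and raises it in 16; this step is among the 64 with the lower barrier; in SMD acetonitrile lowers this step's barrier.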